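The bonds to make and break, named by their labels, stand in this reaction: `[CH3:9][OH:7].FC(F)[C:4](c1cccc(C(F)(F)F)c1)=[O:2]>>[CH2:9]=[O:7].FC(F)[C@H:4](c1cccc(C(F)(F)F)c1)[OH:2]`. As drawn, from left to right, this step is an uncatalysed transfer of two hydrogens from an alcohol to a carbonyl group. Two bonds form, H9-C4 and H7-O2, and two break, H9-C9 and O7-H7. Both hydrogens that change partners start on the same small molecule, methanol, `[CH3:9][OH:7]`. H9 is one of the three hydrogens on its carbon, C9, and H7 is the single hydrogen on its oxygen, O7. C9 and O7 are joined by a single bond, and methanol has no other heavy atom.

The other molecule, `[O:2]=[C:4](c1cccc(C(F)(F)F)c1)C(F)F`, is a ketone. Its carbonyl carbon, C4, carries a double bond to O2 and two carbon substituents. One is a difluoromethyl group, a carbon with two fluorines and one hydrogen. The other is a six-membered benzene ring, joined directly to C4, with a trifluoromethyl group in the meta position. The bond from C4 to each of these substituents stays as drawn, and so do all the carbon-fluorine bonds. The scheme holds these two molecules alone, with no acid, base or metal drawn beside them.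

H9 ends up on the carbon C4 and the former H7 on the oxygen O2. C4-O2 drops to a single bond, and C9-O7 rises to a double bond. Methanol becomes formaldehyde, `[CH2:9]=[O:7]`, in which C9 bears its two remaining hydrogens. The ketone becomes the secondary alcohol `[OH:2][C@@H:4](c1cccc(C(F)(F)F)c1)C(F)F`, in which C4 now bears the former H9 and is drawn as a stereocentre of one defined configuration, and O2 bears the former H7.

Geometries from B3LYP-D3(BJ)/def2-SVP; on them electronic energies in the gas phase, barriers from the separated molecules. This step's barrier reads 21.4 kcal/mol at B3LYP-D3(BJ)/def2-SVP and 30.6 kcal/mol at ωB97M-V/def2-TZVP, a move by +9.2 kcal/mol. The class's own record, 51 steps computed alike: a median move of +9.0 kcal/mol, eight of ten from +8.6 kcal/mol to +10.0 kcal/mol: this step lies inside that span. For a next step of this class computed alike: add the class's median to the barrier at B3LYP-D3(BJ)/def2-SVP and allow for 1.0 kcal/mol: in eight of ten or more of these steps the sum lay that near the barrier at ωB97M-V/def2-TZVP. For this step the sum is 30.4 kcal/mol and the barrier at ωB97M-V/def2-TZVP 30.6 kcal/mol: 0.2 kcal/mol apart, within the allowance; without the median added the miss is 9.2 kcal/mol; this step is itself among the 51 steps counted.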